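The five-membered ring of `Br[c:9]1[cH:3][cH:2]o[cH:1]1` holds one oxygen, flanked by C1 and C2. Bromine sits on C9, next to C1, and C3 lies between C9 and C2. In `C/[CH:5]=[CH:7]/[N+](=O)[O-]` the alkene carbon C5 bears a methyl group and C7 bears the nitro group.

Which bonds must change? C2-C7 forms and C1-C5 forms, so a bicyclic product with an oxygen bridge results, `C[C@H:5]1[C@H:7]([N+](=O)[O-])[C@H:2]2[CH:3]=[C:9](Br)[C@@H:1]1O2`. C3-C9 rises to a double bond, and C7-C5 drops to a single bond. At the exo transition state the reacting atoms form a ring of six atoms.

How high would the climb be? The forecaster reasoned that the nitro group and the ring oxygen make a good electronic pair. It reasoned that bromine takes away some of the ring's donor ability. The forecaster thought that the ring must give up its cyclic stabilisation and that the methyl group on C5 should slow bond formation there. For the reaction energy, the forecaster expected that same lost stabilisation to offset the gain from the new bonds.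

A convention comes before any energy: energies are given in electronic energy at ωB97M-V/def2-TZVP//B3LYP-D3(BJ)/def2-SVP in the gas phase, unless something else is named, and a barrier is counted from the separated molecules. The saddle point stands as a 19.1 kcal/mol barrier in electronic energy above the separated molecules at ωB97M-V/def2-TZVP//B3LYP-D3(BJ)/def2-SVP in the gas phase. On this height, the blind forecast of 19.0 kcal/mol for the barrier in electronic energy above the separated molecules at ωB97M-V/def2-TZVP//B3LYP-D3(BJ)/def2-SVP in the gas phase came out 0.1 kcal/mol too low, which counts as a hit. The blind forecast of -8.0 kcal/mol for the reaction energy in electronic energy between the separate, relaxed molecules of the two sides at ωB97M-V/def2-TZVP//B3LYP-D3(BJ)/def2-SVP in the gas phase came out 8.2 kcal/mol too high.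

What happens on the way to other kinds of energy? With vibrations included, going from electronic energy to electronic energy with zero-point energy at B3LYP-D3(BJ)/def2-SVP in the gas phase raises the barrier, counted from the separated molecules, by 1.5 kcal/mol. For the next kind, going from electronic energy to enthalpy at B3LYP-D3(BJ)/def2-SVP in the gas phase moves the barrier, counted from the separated molecules, by 0.8 kcal/mol, which counts as about the same. The calculation then finds a 34.3 kcal/mol barrier in free energy (harmonic, 1 atm) above the separated molecules at ωB97M-V/def2-TZVP//B3LYP-D3(BJ)/def2-SVP in the gas phase.

The treatment of low modes after Grimme places each vibration's entropy between that of a harmonic oscillator and that of a free rotor, closer to the rotor the softer the vibration, while zero-point energy and enthalpy stay harmonic. Treated this way, the same saddle point has a 34.8 kcal/mol barrier in free energy (low modes after Grimme, 1 atm) above the separated molecules at ωB97M-V/def2-TZVP//B3LYP-D3(BJ)/def2-SVP in the gas phase.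

What remains is the standard state, where the computed value is a 32.9 kcal/mol barrier in free energy (low modes after Grimme, 1 M) above the separated molecules at ωB97M-V/def2-TZVP//B3LYP-D3(BJ)/def2-SVP in the gas phase.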